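Which bonds have to be made and broken in `FC(F)(F)/[CH:7]=[CH:5]/[CH:2]=[CH:8]\[CH:3]=[CH:4]/[CH2:6]C(F)(F)F>>FC(F)(F)[CH2:7]\[CH:5]=[CH:2]/[CH:8]=[CH:3]\[CH:4]=[CH:6]\C(F)(F)F`, and how much does the barrier of this step depend on the calculation behind it?

The step drawn here, read from left to right, is a [1,7]-sigmatropic hydrogen shift.

The bond that has to be made is H6-C7, and the bond that has to be broken is H6-C6. H6 is the one atom that leaves one carbon for another. Now read the reactant along its carbon chain. Seven carbon atoms run from C6 to C7, in the sequence C6, C4, C3, C8, C2, C5, C7. C6 is a methylene carbon: it carries H6, a second hydrogen and a trifluoromethyl group, and its bond to C4 is single. C7 stands at the other end of the chain and carries one hydrogen and a second trifluoromethyl group. Each of C4, C3, C8, C2 and C5 carries one hydrogen. The drawn double bonds are C5-C7, C8-C2 and C4-C3, and the single bonds between them are C2-C5 and C3-C8.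

With H6 taken from C6 and placed on C7, every bond of the chain changes its order. C6-C4 rises to a double bond. C4-C3 drops to a single bond. C3-C8 rises to a double bond. C8-C2 drops to a single bond. C2-C5 rises to a double bond. C5-C7 drops to a single bond. In the product, C7 is the methylene carbon, bearing the former H6, a second hydrogen and its trifluoromethyl group, while C6 bears one hydrogen and its trifluoromethyl group. Written without labels, the two sides of the arrow are one and the same structure.

Gas phase, electronic energies, barriers from the reactant at its lowest located minimum; the geometries come from B3LYP-D3(BJ)/def2-SVP. 28.3 kcal/mol at M06-2X/def2-TZVP, 28.7 kcal/mol at ωB97M-V/def2-TZVP: this step's barrier moves by +0.4 kcal/mol between the two. Eight of ten of the 210 steps of its class computed alike show a move between +0.7 kcal/mol and +1.8 kcal/mol, with a median of +1.3 kcal/mol: this step lies under the lower end of that span. What to allow for on a next step of this class computed alike: 0.6 kcal/mol around the barrier at M06-2X/def2-TZVP with the class's median added, as in eight of ten or more of these steps. For this step the sum did not come within the allowance: 29.6 kcal/mol, 0.9 kcal/mol from its barrier at ωB97M-V/def2-TZVP; taken as it is, the barrier at M06-2X/def2-TZVP misses that at ωB97M-V/def2-TZVP by 0.4 kcal/mol; this step is one of the 210 steps counted.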